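The step as drawn: `C[Si](C)(C)C/[CH:7]=[CH:5]/[CH2:4][S@:1](C)=[O:6]>>C[Si](C)(C)C[C@@H:7]([O:6][S:1]C)[CH:5]=[CH2:4]`.

At first sight the forecaster pictured the whole change as one concerted move around a ring of atoms with only small charge separation. The drawing gives the atoms for that move. On the left, S1 carries O6 and a methyl group and is bonded to C4. C4 is joined to C5, C5 is double-bonded to C7, and C7 bears the trimethylsilylmethyl group. On the right, O6 is bonded to both S1 and C7, S1 keeps its methyl group, and C4 has become the methylene end of a new alkene. Five bonds need watching: C4-S1 breaks, C7-O6 forms, C7-C5 and S1-O6 drop to single bonds and C5-C4 rises to a double bond. S1 is the stereocentre on the left and C7 is the stereocentre on the right.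

As drawn, from left to right, this step is a [2,3]-sigmatropic rearrangement of an allylic sulfoxide or selenoxide (the Mislow-Evans type).

The forecaster reasoned that O6 would act as the nucleophilic end and that C7 would pick up a small positive character. The forecaster argued that the silicon atom near C7 should steady that positive character. It expected a barrier slightly reduced by the silicon group. The forecaster reasoned that C4-S1 should be stretched beyond a normal single bond. It expected C7-O6 to have closed in already. The forecaster assumed that the carbon-sulfur gap should be the wider one because sulfur is a larger atom. The forecaster judged that neither partial bond should be extreme. It concluded that the two bonds should be roughly balanced and that the transition state should be central.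

The drawing can take a chemist no further than that, so the energies come next. For all of them, the level is ωB97M-V/def2-TZVP//B3LYP-D3(BJ)/def2-SVP in the gas phase and the energies are given in electronic energy, unless something else is named; a barrier is counted from the minimum at the reactant end of the path. The calculation gives a 2.5 kcal/mol reaction energy in electronic energy between the minima at the two ends of the path at ωB97M-V/def2-TZVP//B3LYP-D3(BJ)/def2-SVP in the gas phase. How high is the climb between those two ends? It comes out as a 25.8 kcal/mol barrier in electronic energy above the minimum at the reactant end of the path at ωB97M-V/def2-TZVP//B3LYP-D3(BJ)/def2-SVP in the gas phase. The blind forecast of 21.0 kcal/mol for the barrier in electronic energy above the minimum at the reactant end of the path at ωB97M-V/def2-TZVP//B3LYP-D3(BJ)/def2-SVP in the gas phase was 4.8 kcal/mol too low.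

The next question is what the two key bonds look like at the top of that climb. Take the bond that has to go. The starting sulfoxide has C4-S1 measuring 1.90 Å at the reactant end of the path. The optimised structure of the transition state has C4-S1 measuring 2.55 Å at the transition state. The forecast of 2.32 Å for C4-S1 was 0.23 Å too short.

Now the oxygen side of the ring. The same transition state has C7-O6 measuring 2.06 Å. The forecast of 2.05 Å for C7-O6 was 0.01 Å too short, which counts as a hit. For comparison, the finished sulfenate has C7-O6 measuring 1.45 Å at the product end of the path.

Distances alone leave open how far each bond has really travelled, and a chemist would want that in bond orders and charges as well. On these two measures, the charges are IAO charges and the bond orders are of Wiberg's kind, in the IAO basis, at B3LYP-D3(BJ)/def2-SVP. The transition state has a bond order of 0.36 for C7-O6 at the transition state and a bond order of 0.30 for C4-S1. Along the carbon chain, the picture at that point is a bond order of 1.54 for C5-C4 and a bond order of 1.37 for C7-C5.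

The two atoms of the breaking bond carry charges worth a look. S1 has 1.01 e on S1 at the reactant end of the path and 0.62 e on S1 at the transition state. Its old partner C4 has -0.37 e on C4 at the reactant end of the path and -0.27 e on C4 at the transition state.

That leaves the overall look of the transition state. The path runs in one stage. C7-O6 has made 38% of its change in bond order at the transition state, and C4-S1 has made 63% of its change in bond order. Along the path C7-O6 lags behind C4-S1. In their progress, the two bonds are thus less balanced than the forecaster expected. The two forming and breaking bonds have made 50% of their change in bond order on average at the transition state. The blind forecast that the transition state would be central holds: this is a central transition state.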